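Look at the drawing with me: `CC(C)(c1cccc(Cl)c1)[C:6]#[CH:2].Cl[B:1](Cl)[Cl:3]>>CC(C)(c1cccc(Cl)c1)/[C:6](=[CH:2]/[Cl:3])[B:1](Cl)Cl`. The step drawn here, read from left to right, is a haloboration of an alkyne, boron and the halogen adding to one side over four centres. What do you see at C2, the end of the alkyne? C2 carries one hydrogen and its triple bond to C6. And at C6? Beside the triple bond, C6 carries one carbon substituent, and that carbon bears two methyl groups and a phenyl ring with a chlorine meta to the point of attachment. What is the second molecule on the left? It is boron trichloride: B1 holds three chlorines, and one of them has the label Cl3.

Now read the right side, where you find one molecule: a chloroalkene that carries a dichloroboryl group. Which bonds are new there? Two of them: C6-B1 forms, joining boron to the inner alkyne carbon, and C2-Cl3 forms at the terminal carbon. Which bond is gone? B1-Cl3 breaks, as Cl3 passes from boron to C2. What has become of the link between the two alkyne carbons? C6-C2, drawn triple on the left, is drawn double on the right. What stands at each end of that double bond? At C2 you have the hydrogen and Cl3. At C6 you have B1, with two chlorines on it, and the carbon bearing the methyl groups and the phenyl ring.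

Electronic energies in the gas phase are used throughout; both levels are run on one set of geometries, from B3LYP-D3(BJ)/def2-SVP; a reaction energy is the difference between the separate, relaxed molecules of the two sides. This step's reaction energy is -14.1 kcal/mol at M06-2X/def2-TZVP and -15.8 kcal/mol at ωB97M-V/def2-TZVP: a shift of -1.7 kcal/mol. Among the 87 steps counted for this class, the shift has a median of -1.3 kcal/mol, eight of ten from -1.8 kcal/mol to -0.6 kcal/mol; among those counted, this step lies inside that span. On a further step of the class, the class's rule gives that step's reaction energy at ωB97M-V/def2-TZVP as the one at M06-2X/def2-TZVP less 1.3 kcal/mol, give or take 0.7 kcal/mol, as far as that span reaches from the median; what the margin covers is the shift's spread among the counted steps, not the error of either level; in this class the margin exceeds half of the median shift (0.7 kcal/mol against 1.3 kcal/mol): eight of ten counted steps shift the same way, by anything from -1.8 kcal/mol to -0.6 kcal/mol, so the rule gives the direction rather than the size. Applied to this step, the rule turns -14.1 kcal/mol into -15.4 kcal/mol (less 1.3 kcal/mol); the value computed at ωB97M-V/def2-TZVP is -15.8 kcal/mol; the difference, 0.4 kcal/mol, is inside the margin; taken over unchanged, the value at M06-2X/def2-TZVP would lie 1.7 kcal/mol from the one at ωB97M-V/def2-TZVP.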